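How high is the barrier for `Clc1cccc([N:3]=[N+:2]=[N-:7])c1.C[C:8](C=O)=[CH2:6]>>C[C@@:8]1(C=O)[N:3](c2cccc(Cl)c2)[N:2]=[N:7][CH2:6]1`, and what does its transition state look like?

The forecaster reasoned that the formyl group beside the double bond would make this alkene electron-poor. The step drawn here, read from left to right, is a 1,3-dipolar cycloaddition of an azide to an alkene. Partner A is `[N-:7]=[N+:2]=[N:3]c1cccc(Cl)c1`, which bears N2, N3 and N7, and partner B is `[CH2:6]=[C:8](C)C=O`, which bears C6 and C8.

You can read a good deal off the drawing before any number appears, so let us do that patiently. In partner A, N3 carries the chlorophenyl ring, N2 stands in the middle of the nitrogen chain and N7 stands at its open end. In partner B, C8 carries the methyl and formyl groups and is joined by a double bond to the methylene carbon C6. Two bonds form: N3-C8 forms at one end and N7-C6 forms at the other. The ring so closed in the product has five atoms, namely N3, N2, N7, C6 and C8. N3-N2 drops to a single bond, and so does C8-C6.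

Now go back to the reasoning from the structures. The forecaster reasoned that partner A would feed electrons from its filled orbital into the empty orbital of partner B. It expected N7 and C6 to carry the largest shares of those two orbitals, but it was mistaken about N7: in an azide, that filled orbital is larger on the substituted nitrogen, here N3. The forecaster reasoned that the methyl and formyl groups on C8 and the chlorophenyl ring on N3 would keep the N3-C8 distance long. It expected a clearly shorter N7-C6 distance between two unhindered ends. With both forming bonds long and the ring still open, the saddle point should lie early on the path. For the height, the forecaster argued that uniting two molecules would exact a large entropic price. It guessed a figure for the free-energy barrier with that price included.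

Now for the calculation, one item at a time. The saddle point has a single imaginary frequency of 398i cm-1, and the path has a single stage. In that structure the reacting atoms form a ring of five atoms, and the carbonyl group on C8 is s-trans, with its oxygen on the side of its bond to C8 away from the double bond C8-C6.

Take the nitrogen that carries the chlorophenyl ring and its contact with C8. The optimised structure has an N3-C8 distance of 2.24 Å at the transition state. The forecast of 2.42 Å for N3-C8 turned out 0.18 Å too long. Over on the methylene end, the same structure has an N7-C6 distance of 1.98 Å. The forecast of 2.12 Å for N7-C6 turned out 0.14 Å too long, which counts as a hit. For scale, the path ends with an N3-C8 distance of 1.48 Å at the product end of the path and an N7-C6 distance of 1.47 Å.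

Distances alone leave open how far each bond has come, so we need a second measure. For that question, bond orders are Wiberg bond orders in the IAO basis and charges are IAO charges, at B3LYP-D3(BJ)/def2-SVP. The two new contacts stand at N3-C8 with a bond order of 0.26 at the transition state and N7-C6 with a bond order of 0.46. Bonds present from the start stand at N3-N2 with a bond order of 1.39, C8-C6 with a bond order of 1.42 and N7-N2 with a bond order of 2.05. N3-C8 has made 28% of its change in bond order, and N7-C6 has made 46% of its change in bond order. On average the two forming bonds stand at 37% of their change in bond order. The blind forecast that the transition state would be early holds: the saddle point is early.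

Look also at what passes between the two molecules. Across the frontier orbitals, the gap from the HOMO of partner A to the LUMO of partner B at B3LYP-D3(BJ)/def2-SVP, 4.8 eV, is smaller than the gap from the HOMO of partner B to the LUMO of partner A at B3LYP-D3(BJ)/def2-SVP, 5.8 eV. At the saddle point itself, partner A has taken up 0.05 e of charge at the transition state, and partner B has given up 0.05 e of charge at the transition state.

That leaves the height of the climb, the part of your question we saved for the end. The level is ωB97M-V/def2-TZVP//B3LYP-D3(BJ)/def2-SVP in the gas phase, the energies are given in free energy (low modes after Grimme, 1 atm) and a barrier is counted from the separated molecules, unless something else is named. The overall step comes with a -8.3 kcal/mol reaction energy between the separate, relaxed molecules of the two sides, in free energy (low modes after Grimme, 1 atm) at ωB97M-V/def2-TZVP//B3LYP-D3(BJ)/def2-SVP in the gas phase. Keeping the structures of the saddle point and of the minima on both sides as B3LYP-D3(BJ)/def2-SVP gave them, the barrier in free energy (low modes after Grimme, 1 atm) above the separated molecules in the gas phase is 25.5 kcal/mol at B3LYP-D3(BJ)/def2-SVP, 23.7 kcal/mol at B3LYP-D3(BJ)/6-31G(d), 29.8 kcal/mol at B3LYP-D3(BJ)/def2-TZVP, 25.2 kcal/mol at PBE0-D3(BJ)/def2-SVP and 32.3 kcal/mol at ωB97M-V/def2-TZVP. The blind forecast of 30.0 kcal/mol for the barrier in free energy (low modes after Grimme, 1 atm) above the separated molecules at ωB97M-V/def2-TZVP//B3LYP-D3(BJ)/def2-SVP in the gas phase turned out 2.3 kcal/mol too low.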